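Student: How does the barrier of this rearrangement come out when the same saddle point is put through several levels of theory?

Tutor: Begin with the bonds. In `C[O:2][CH:8](N)/[C:5](N)=[N:3]/O` the methoxy oxygen O2 sits on C8, the carbon that carries one hydrogen and an amino group. Next to C8 stands C5, which bears the other amino group and is double-bonded to N3, the nitrogen with the hydroxyl group. In `C[O:2][C:5]1(N)[N:3](O)[CH:8]1N` O2 is found on C5, and N3 is joined to C8. So C8-O2 breaks, C5-O2 forms, C8-N3 forms, and C5-N3 drops to a single bond. The product as drawn holds a three-membered ring made of C5, N3 and C8. At the saddle point the reacting atoms O2, C8, C5 and N3 form a ring of four atoms: the methoxy group passes from one carbon to its neighbour while the nitrogen closes onto the carbon that the oxygen leaves.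

The saddle point and the minima on both sides of it were optimised at B3LYP-D3(BJ)/def2-SVP, and every other level is a single point on those geometries. Before any energy, the convention: energies are given in electronic energy at B3LYP-D3(BJ)/def2-SVP in the gas phase, unless something else is named, and a barrier is counted from the minimum at the reactant end of the path.

What is open now? What does the dispersion term do to this barrier? What does a change of level do to it, and which way? How high is the barrier in each case?

Take the dispersion term to start with: at B3LYP-D3(BJ)/def2-SVP, in electronic energy, the D3(BJ) dispersion term moves the barrier, counted from the minimum at the reactant end of the path, by 0.0 kcal/mol, which counts as about the same. Now come the two remaining single points. For the one, going from B3LYP-D3(BJ)/def2-SVP to M06-2X/def2-TZVP//B3LYP-D3(BJ)/def2-SVP, in electronic energy in the gas phase, raises the barrier, counted from the minimum at the reactant end of the path, by 6.3 kcal/mol. For the other, going from B3LYP-D3(BJ)/def2-SVP to ωB97M-V/def2-TZVP//B3LYP-D3(BJ)/def2-SVP, in electronic energy in the gas phase, raises the barrier, counted from the minimum at the reactant end of the path, by 3.4 kcal/mol.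

With the shifts told, the barriers themselves can stand side by side, in the same order of levels: the barrier in electronic energy above the minimum at the reactant end of the path in the gas phase, always with the saddle point and the minima on both sides as optimised at B3LYP-D3(BJ)/def2-SVP, comes to 59.8 kcal/mol at B3LYP-D3(BJ)/def2-SVP, 59.8 kcal/mol at B3LYP/def2-SVP, 66.2 kcal/mol at M06-2X/def2-TZVP and 63.2 kcal/mol at ωB97M-V/def2-TZVP.

There remains the question of where the product minimum lies relative to the reactant minimum. At the geometry's own level the step has a 30.5 kcal/mol reaction energy in electronic energy between the minima at the two ends of the path at B3LYP-D3(BJ)/def2-SVP in the gas phase. Leaving the dispersion term out, the computed value is a 29.7 kcal/mol reaction energy in electronic energy between the minima at the two ends of the path at B3LYP/def2-SVP//B3LYP-D3(BJ)/def2-SVP in the gas phase. The next single point yields a 27.6 kcal/mol reaction energy in electronic energy between the minima at the two ends of the path at M06-2X/def2-TZVP//B3LYP-D3(BJ)/def2-SVP in the gas phase. The remaining one comes to a 28.4 kcal/mol reaction energy in electronic energy between the minima at the two ends of the path at ωB97M-V/def2-TZVP//B3LYP-D3(BJ)/def2-SVP in the gas phase.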